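`N#C[C:4]#[N+:3][O-:5].CC(=O)/[CH:2]=[CH:6]/Cl>>CC(=O)[C@H:2]1[O:5][N:3]=[C:4](C#N)[C@@H:6]1Cl`

`Br[C:4]#[N+:3][O-:5].CC(=O)/[CH:2]=[CH:6]/Cl>>CC(=O)[C@H:2]1[O:5][N:3]=[C:4](Br)[C@@H:6]1Cl`

The two reactions drawn here belong to one class: read from left to right, each is a 1,3-dipolar cycloaddition of a nitrile oxide to an alkene.

The cyano member and the bromo member share one alkene, a methyl ketone whose carbon-carbon double bond, C6-C2, carries the acetyl group on C2 and a chlorine atom on C6. In each reaction this alkene meets a nitrile oxide, a chain of three atoms, C4, N3 and O5, drawn with a triple bond between C4 and N3, a positive formal charge on N3 and a negative one on O5. The same changes are drawn in both reactions: C4-C6 forms and O5-C2 forms. No bond is drawn as breaking. C6-C2 drops to a single bond, and C4-N3, triple in the nitrile oxide, stands as a double bond in the product. The two members differ in one group, the substituent on C4: the cyano member has a cyano group there, the bromo member a bromine atom. C4 is itself a reacting atom, one end of the new C4-C6 bond, and the changed group sits directly on it. Each product is a five-membered ring of C2, O5, N3, C4 and C6. In it, C2 bears the acetyl group, C6 the chlorine atom, and C4 the cyano group or the bromine atom of its member.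

Which barrier is the lower is said only for gaps over 1.0 kcal/mol; the kind of energy and the level stay the same throughout: electronic energy, at B3LYP-D3(BJ)/def2-SVP; both members' barriers are counted from the separated molecules; no structure is optimised anew in the solvent model: the geometries are the gas-phase ones.

The cyano member comes to a barrier of 9.8 kcal/mol in the gas phase, the bromo member to one of 4.2 kcal/mol; the bromo member's is the lower by 5.6 kcal/mol.

In a conductor-like polarizable continuum model of acetonitrile one finds a barrier of 11.2 kcal/mol for the cyano member and of 6.4 kcal/mol for the bromo member; the gap is 4.8 kcal/mol, and the lower barrier is the bromo member's.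

The change from the gas phase to the conductor-like model of acetonitrile moves the cyano member's barrier by +1.4 kcal/mol and the bromo member's by +2.2 kcal/mol; the gap between the two, counted as the bromo member's barrier less the cyano member's, changes from -5.6 kcal/mol to -4.8 kcal/mol, by 0.8 kcal/mol.

Among 781 counted pairs that 884 reactions of the class form, the median size of a barrier's move is 1.6 kcal/mol, that of a gap's move 0.3 kcal/mol; 0.7 kcal/mol or less holds for eight of ten gaps; 445 of the pairs have a gap that is called in the gas phase: in the conductor-like model of acetonitrile the order is kept in 388 of these, turned round in 1 and too close to call in 56; the count holds this pair too.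

If a further pair of this class is in question, carry the gap over from the gas phase to the conductor-like model of acetonitrile unchanged and allow 0.7 kcal/mol, which covers eight cases of ten; a single barrier is another matter: its median move, 1.6 kcal/mol, is at least twice the gap's, 0.3 kcal/mol; these numbers are on the change of medium alone, not on how true the continuum model is.

This pair's own move of the gap, 0.8 kcal/mol, lies beyond the 0.7 kcal/mol of eight in ten; the pair's order holds: the bromo member has the lower barrier in the gas phase and in the conductor-like model of acetonitrile.

How often such an estimate holds was counted on some computed cases of the class; for further cases it may hold less often.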